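Problem. Ethylene takes up two hydrogen atoms from a diamine whose two amino groups stand on one carbon: `[CH2:5]=[CH2:2].N[CH:7](N)[CH3:3]>>[CH3:2][CH3:5].N[C:7](N)=[CH2:3]`. How high is the barrier, and where between the two sides does the transition state stand? The level is B3LYP-D3/TZVP in the gas phase and the energies are given in electronic energy, unless something else is named; a barrier is counted from the separate reactants, each as the data set optimised it on its own. The energies are the RGD1 data set's own, at B3LYP-D3/TZVP; the set assigned the saddle point to this reaction with a trained classifier and reports no path followed from it at a DFT level; bond orders and charges are ours, at B3LYP-D3(BJ)/def2-SVP on the data set's geometries.

Solution. Begin with the drawn structures. In the reactants `[CH2:5]=[CH2:2]` and `[CH3:3][CH:7](N)N`, the atom C7 carries both amino groups, the hydrogen H7 and the methyl carbon C3, and H3 is one of the hydrogens on C3. In the products `[CH3:2][CH3:5]` and `[CH2:3]=[C:7](N)N`, both hydrogens sit on the former ethylene carbons. Two bonds break, H7-C7 and H3-C3. Two bonds form, C5-H7 and C2-H3. C2-C5 drops to a single bond, and C7-C3 rises to a double bond. The reacting atoms C7, H7, C5, C2, H3 and C3 close a ring of six atoms at the saddle point.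

What does such a step cost? The forecaster reasoned that nothing is charged and no solvent is present, so that the cost would be that of reorganising the bonds alone. It reasoned that two strong bonds from carbon to hydrogen have to be partly broken at once, so the barrier should stay high. The forecaster thought that the lone pairs of the two amino groups loosen the bond from C7 to H7, so it expected a barrier below that of a plain hydrocarbon giving up the same hydrogens. The calculation gives a barrier of 47.5 kcal/mol in electronic energy at B3LYP-D3/TZVP in the gas phase (above the separate reactants, each as the data set optimised it on its own). On this number, the blind forecast of 37.0 kcal/mol for the barrier in electronic energy at B3LYP-D3/TZVP in the gas phase (above the separate reactants, each as the data set optimised it on its own) came out 10.5 kcal/mol too low. For the balance between the two sides the calculation gives a reaction energy of -13.4 kcal/mol in electronic energy at B3LYP-D3/TZVP in the gas phase (between the molecules of the two sides, each as the data set optimised it on its own). The back reaction then faces a reverse barrier of 60.9 kcal/mol in electronic energy at B3LYP-D3/TZVP in the gas phase (above the separate products, each as the data set optimised it on its own).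

How far has each hydrogen come at the saddle point? The forecaster pictured H7 as hydride-like and expected it to be the further transferred of the two. It therefore expected the new bond from C5 to H7 to be the shorter one, while H3 on an ordinary methyl carbon should leave its new bond to C2 longer. In the computed geometry, C5-H7 at the transition state, 1.28 Å, is shorter than C2-H3, 1.50 Å. For the first distance, the blind forecast of 1.60 Å for C2-H3 at the transition state came out 0.10 Å too long, which counts as a hit. For the second, the forecast of 1.45 Å for C5-H7 came out 0.17 Å too long. On the breaking side, H7-C7 at the transition state, 1.45 Å, is longer than H3-C3, 1.29 Å.

The bond orders put the same question in another measure; the bond orders are of Wiberg's kind, in the IAO basis and the charges are IAO charges, at B3LYP-D3(BJ)/def2-SVP on the data set's geometries. For the forming pair, C2-H3 stands at 39% of its change in bond order at the transition state, and C5-H7 stands at 59% of its change in bond order. For the breaking pair, H3-C3 stands at 41% of its change in bond order, and H7-C7 stands at 61% of its change in bond order. Between the two forming bonds, at the transition state, C5-H7 is further along than C2-H3. Between the two breaking bonds, at the transition state, H3-C3 is less advanced than H7-C7. The two carbon-carbon bonds of the ring show a bond order of 1.26 for C7-C3 at the transition state and a bond order of 1.33 for C2-C5.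

What remains is the position of the saddle point between the two sides. Over the ring, on average the four forming and breaking bonds stand at 50% of their change in bond order. By that measure this is a central transition state.

Answer: a barrier of 47.5 kcal/mol in electronic energy at B3LYP-D3/TZVP in the gas phase (above the separate reactants, each as the data set optimised it on its own); a central transition state.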